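`CC[C@@H]1[C@@H](C)[C@H:6]2[CH:1]=[N:7][C@:5]1(C)[N:3]=[N:8]2`

Two bonds have to break, C5-N3 and N8-C6, and no bond between separate atoms has to form. What must be checked next is what the remaining bonds do. In `CC[C@@H]1[C@@H](C)[C@H:6]2[CH:1]=[N:7][C@:5]1(C)[N:3]=[N:8]2`, C5 and C6 are the bridgeheads, linked by three bridges: the pair N3 and N8, the pair N7 and C1, and two carbons bearing an ethyl and a methyl group. C5-N7 rises to a double bond, C6-C1 rises to a double bond, and C1-N7 drops to a single bond. N3-N8 rises to a triple bond, and this pair leaves as `N#N`. What remains is `CC[C@H]1C(C)=NC=C[C@@H]1C`, a six-membered ring.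

The saddle point of this step and the minima on both sides were optimised at B3LYP-D3(BJ)/def2-SVP in gas phase. Every other level here is a single point on those geometries. Can a barrier from one level be taken at face value? What does each other level do to it, and by how much?

For the numbers that answer this, energies are given in electronic energy at B3LYP-D3(BJ)/def2-SVP in the gas phase, unless something else is named, and a barrier is counted from the reactant at its lowest located minimum. Start with the three levels whose names begin like the geometry's own. First, in electronic energy in the gas phase, the change from B3LYP-D3(BJ)/def2-SVP to B3LYP/6-31G(d)//B3LYP-D3(BJ)/def2-SVP moves the barrier, counted from the reactant at its lowest located minimum, by 0.5 kcal/mol, which counts as about the same. Second, in electronic energy in the gas phase, the change from B3LYP-D3(BJ)/def2-SVP to B3LYP/def2-SVP//B3LYP-D3(BJ)/def2-SVP moves the barrier, counted from the reactant at its lowest located minimum, by 0.3 kcal/mol, which counts as about the same. Third, in electronic energy in the gas phase, the change from B3LYP-D3(BJ)/def2-SVP to B3LYP-D3(BJ)/def2-TZVP//B3LYP-D3(BJ)/def2-SVP lowers the barrier, counted from the reactant at its lowest located minimum, by 1.3 kcal/mol. Two levels remain, and their names begin differently. For the first of these, in electronic energy in the gas phase, the change from B3LYP-D3(BJ)/def2-SVP to M06-2X/6-311+G(d,p)//B3LYP-D3(BJ)/def2-SVP raises the barrier, counted from the reactant at its lowest located minimum, by 2.2 kcal/mol. For the second, in electronic energy in the gas phase, the change from B3LYP-D3(BJ)/def2-SVP to M06-2X/def2-TZVP//B3LYP-D3(BJ)/def2-SVP raises the barrier, counted from the reactant at its lowest located minimum, by 1.9 kcal/mol.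

Shifts are differences, and a careful reader also needs each barrier itself. How high is it, level by level? The barrier in electronic energy above the reactant at its lowest located minimum in the gas phase, always with the saddle point and the minima on both sides as optimised at B3LYP-D3(BJ)/def2-SVP, comes to 7.6 kcal/mol at B3LYP-D3(BJ)/def2-SVP, 7.1 kcal/mol at B3LYP/6-31G(d), 7.3 kcal/mol at B3LYP/def2-SVP, 6.2 kcal/mol at B3LYP-D3(BJ)/def2-TZVP, 9.8 kcal/mol at M06-2X/6-311+G(d,p) and 9.5 kcal/mol at M06-2X/def2-TZVP.

One quantity is still open: what is the energy of the whole step at each level? The calculation assigns the step a -31.2 kcal/mol reaction energy in electronic energy between the separate, relaxed molecules of the two sides at B3LYP-D3(BJ)/def2-SVP in the gas phase. Next comes a -35.4 kcal/mol reaction energy in electronic energy between the separate, relaxed molecules of the two sides at B3LYP/6-31G(d)//B3LYP-D3(BJ)/def2-SVP in the gas phase. Then stands a -37.0 kcal/mol reaction energy in electronic energy between the separate, relaxed molecules of the two sides at B3LYP/def2-SVP//B3LYP-D3(BJ)/def2-SVP in the gas phase. The list goes on with a -37.4 kcal/mol reaction energy in electronic energy between the separate, relaxed molecules of the two sides at B3LYP-D3(BJ)/def2-TZVP//B3LYP-D3(BJ)/def2-SVP in the gas phase. The two remaining levels bring a -34.0 kcal/mol reaction energy in electronic energy between the separate, relaxed molecules of the two sides at M06-2X/6-311+G(d,p)//B3LYP-D3(BJ)/def2-SVP in the gas phase. Last stands a -36.1 kcal/mol reaction energy in electronic energy between the separate, relaxed molecules of the two sides at M06-2X/def2-TZVP//B3LYP-D3(BJ)/def2-SVP in the gas phase.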